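What can be read off the drawing before any number is asked for? The reactant `C=C[C:7](=[CH2:9])[NH:2][CH:4](C=C)[NH2:5]` has a central carbon, C4, that carries two nitrogen atoms and a vinyl group. One nitrogen, N5, is a primary amino group and bears H5. The other, N2, links C4 to C7, and C7 carries a vinyl group of its own and the terminal methylene carbon C9. The products are two imines, `[H]/[N:2]=[C:7](/C=C)[CH3:9]` and `[H]/[N:5]=[CH:4]/C=C`. Which bonds must change to get there? C9-H5 forms. H5-N5 breaks, and so does N2-C4. C4-N5 rises to a double bond, C7-N2 rises to a double bond, and C9-C7 drops to a single bond. The reacting atoms H5, N5, C4, N2, C7 and C9 form a ring of six atoms at the transition state.

What would one expect with nothing but these structures? The forecaster reasoned that the six-membered arrangement has to be tight and that a strong sigma bond between carbon and nitrogen has to loosen. It thought that the lone pair on N2 and the vinyl group on C4 should ease that cleavage, and from this it guessed its barrier. The forecaster judged the hydrogen transfer to be the easier motion. It reasoned that the methylene carbon would pull H5 across while N2-C4 would loosen only once imine character had built up at N2, so H5-N5 should change before N2-C4. The forecaster pictured all of this as one smooth passage over one saddle point. The transition state was expected to sit midway between the reactant and the two imines.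

Before any value can be weighed, its conventions have to be known: the level is B3LYP-D3(BJ)/def2-SVP in the gas phase and the energies are given in electronic energy, unless something else is named; a barrier is counted from the minimum at the reactant end of the path. For the bonds likewise, the bond orders are of Wiberg's kind, in the IAO basis and the charges are IAO charges.

Where do the three single bonds of the ring stand at the reactant end of the stretch? In the calculation, at 2% of the stretch of the path in which the bonds change the electronic energy at B3LYP-D3(BJ)/def2-SVP in the gas phase is 14.2 kcal/mol above the minimum at the reactant end of the path, with C9-H5 at 2.43 Å (bond order 0.01), H5-N5 at 1.02 Å (0.91), N2-C4 at 1.65 Å (0.82). The thing to look at next is the other end, and in particular where H5 now sits and how distant C4 is from N2. There, at 99% of that stretch the energy is 16.0 kcal/mol, with C9-H5 at 1.11 Å (bond order 0.86), H5-N5 at 1.89 Å (0.07), N2-C4 at 2.63 Å (0.03).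

Two end points say nothing on the sequence in between, and that has to be asked separately. For the two bonds to the hydrogen, along the path H5-N5 and C9-H5 change together. What about the hydrogen against the bond between the heavy atoms? On that sequence, the blind forecast that H5-N5 would change before N2-C4 along the path does not hold: along the path N2-C4 changes before H5-N5. Does the passage split into separate parts? The forecast that the path would run in one stage holds: along the path the bonds change in one stage.

Where along this passage does the saddle point lie? Computed, the transition state comes at 71% of the stretch of the path in which the bonds change. With regard to its character, the blind forecast that the transition state would be central holds: judged by how far the bond changes have come, the transition state is central.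

How high is the top? The path itself has a barrier of 35.7 kcal/mol in electronic energy above the minimum at the reactant end of the path at B3LYP-D3(BJ)/def2-SVP in the gas phase. A sceptic asks whether a second method returns the same height; single points on the same geometries yield a barrier of 43.5 kcal/mol in electronic energy above the minimum at the reactant end of the path at ωB97M-V/def2-TZVP//B3LYP-D3(BJ)/def2-SVP in the gas phase. As for the height, the blind forecast of 35.0 kcal/mol for the barrier in electronic energy above the minimum at the reactant end of the path at B3LYP-D3(BJ)/def2-SVP in the gas phase was 0.7 kcal/mol too low, which counts as a hit.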